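The forecaster could see the drawn structures and the list of bonds that change, and it could see no number of the calculation. The reaction as drawn is `N(CC(=O)N/N=C/c1c2ccccc2ccc1)([C:5](=[O:4])[O:2][C:6](C)([CH3:9])C)c1n2c(cccc2)nc1-c1ccccc1>>C[C:6](C)=[CH2:9].c12ccccn2c(c(-c2ccccc2)n1)N([C:5]([OH:4])=[O:2])CC(N/N=C/c1cccc2c1cccc2)=O`. This is a loss of isobutene from a tert-butyl carbamate.

In the reactant, C6 is the central carbon of the tert-butyl group, and O2 joins it to the carbonyl carbon C5. O4 is the carbonyl oxygen on C5. H9 is bonded to C9, one of the methyl carbons on C6. One bond forms, O4-H9, and two break, C6-O2 and C9-H9. In the products, C6-C9 becomes double, O2-C5 rises to a double bond, and C5-O4 falls to a single bond.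

The forecaster reasoned that the tertiary carbon C6 would stabilise positive charge well, so that C6-O2 would stretch ahead of the proton transfer. The forecaster pictured a tight pair of tert-butyl cation and carbamate anion at the saddle point. The forecaster expected a very long C6-O2 bond, close to broken. H9 should be about evenly shared between C9 and O4.

For the barrier, the forecaster judged that the fused heteroaryl ring and the carbonyl-bearing methylene would draw the nitrogen lone pair partly away from the carbamate. It reasoned that the departing carbamate would be a better leaving group and that O4 would be a slightly weaker base. The forecaster concluded that these effects would largely offset each other, with a small net lowering against a simple alkyl carbamate. It argued that the gas phase would offer nothing to stabilise the charge separation. The forecaster thought that the long C6-O2 bond would loosen the transition state and that frozen rotation of the tert-butyl group and the carbamate would tighten it. It expected the entropy term to change the free energy only slightly.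

The origin of both geometries and energies is OrbMol v2, which is a neural network potential. The potential aims to copy ωB97M-V in def2-TZVPD. The electronic energies were corrected by a small network taught on like steps at the potential's target DFT level. Energies are gas-phase free energy (298 K and 1 atm, low modes treated after Grimme), measured from the minimum at the start of the path.

The step faces a barrier that comes to 35.9 kcal/mol. The blind forecast of 36.0 kcal/mol for the barrier lay 0.1 kcal/mol too high. Next comes a 12.0 kcal/mol reaction energy, between the path's two minima, the products staying together as one complex. The barrier comes from one starting conformer.

Now the geometry around the hydrogen's carbon. The computation gives C9-H9 at 1.09 Å at the path's start and a C9-H9 distance of 1.25 Å in the transition state. GFN2-xTB supplied the Wiberg bond orders. The optimised saddle point carries a bond order of 1.30 for C5-O4 at the saddle, a bond order of 1.47 for O2-C5 and a bond order of 1.37 for C6-C9. H9 has two partners in that structure, with a bond order of 0.54 for C9-H9 and a bond order of 0.27 for O4-H9. H9 is thus less evenly shared than the forecaster expected, and is held more by C9. The same structure has a bond order of 0.16 for C6-O2.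

That same bond shows C6-O2 of length 1.47 Å in the path's first minimum and a C6-O2 distance of 2.26 Å in the transition state. The guess of 2.40 Å for C6-O2 turned out 0.14 Å too long. The new bond to H9 shows O4-H9 of length 0.98 Å at the end of the path and an O4-H9 distance of 1.42 Å in the transition state. The guess of 1.35 Å for O4-H9 proved 0.07 Å too short. Not drawn is a hydrogen bond at all three points, from a hydrogen on nitrogen to O4. The correction enters the electronic energy only, and the thermal terms are the potential's own.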